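At the reactant end of the path no bond has yet started to change, and the molecule there is `CC[C@H:9]1[O:2][C:7](=O)[C:8]1(C)C`. The reaction as drawn is `CC[C@H:9]1[O:2][C:7](=O)[C:8]1(C)C>>CC[CH:9]=[O:2].C[C:8](C)=[C:7]=O`. The step drawn here, read from left to right, is a [2+2] cycloreversion of a beta-lactone to a ketene and a carbonyl compound.

The reactant holds a four-membered ring of three carbon atoms and one oxygen atom. Going round the ring, C9 is joined to O2, O2 to C7, C7 to C8, and C8 back to C9. C7 is the carbonyl carbon of the ring ester: besides its two ring bonds it carries an exocyclic oxygen through a double bond, and it bears no hydrogen. O2 is the ring oxygen of that ester, with single bonds to C7 and C9. C8 bears two methyl groups, so all four of its bonds go to carbon. C9 bears an ethyl group and one hydrogen, and it is the one stereocentre of the reactant as drawn. The alkyl groups therefore stand on the two carbons joined by C8-C9: two methyl groups at C8, one ethyl group at C9. C7 and O2, the atoms joined by O2-C7, bear no alkyl group.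

Two bonds of the ring break in this step, C8-C9 and O2-C7, and no bond forms between atoms that were unbonded in the reactant. The ring is thus cut into two fragments, each holding two ring atoms, and one molecule gives two. In the pair C9 and O2, C9-O2 rises to a double bond, which gives the carbonyl compound `CC[CH:9]=[O:2]`, propanal. C9 there carries its ethyl group, its hydrogen and O2, and the aldehyde as drawn has no stereocentre. In the pair C7 and C8, C8-C7 rises to a double bond, which gives the ketene `C[C:8](C)=[C:7]=O`. C8 keeps both methyl groups, and C7 keeps its exocyclic oxygen, so C7 ends with two double bonds, one to C8 and one to that oxygen. The ethyl group leaves with the aldehyde, the two methyl groups with the ketene.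

Energies are electronic, at B3LYP-D3(BJ)/def2-SVP in the gas phase, counted from the minimum at the reactant end of the path; how far a bond has come means the share made of its change in Wiberg bond order between the path's two ends. This step's barrier is 55.6 kcal/mol and its reaction energy +28.5 kcal/mol. At the saddle point C8-C9 measures 2.38 Å (bond order 0.28) and O2-C7 measures 1.80 Å (bond order 0.42). The 143 steps of its class, computed alike, have a median of 62% for how far the two breaking bonds have come at the saddle point, and eight of ten lie between 55% and 68%; here it is 65% on the mean: this step lies inside that span. Of these steps the half with a reaction energy of +25.4 kcal/mol or under has its saddle points at a median of 57%, the other half at 65%: in this class the bonds have come less far at the saddle points of the less uphill steps; this step is of the more uphill half. Three classes, computed alike and ordered by their median reaction energies, each with that median and, behind it, the median of how far the bonds have come at its saddle points: 3,848 steps of the kind a Diels-Alder reaction: -34.9 kcal/mol, 35%; 90 steps of the kind a [3,3]-sigmatropic rearrangement of an allylic imidate to an amide (the Overman type): -19.1 kcal/mol, 45%; this step's own class, 143 steps: +25.4 kcal/mol, 62%. A next step of this step's class has 7 points to allow for around the class's median: eight of ten or more of its steps keep within that; less far the less uphill that next step is.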